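The ring in which the bonds change at the saddle point of `[H]/[N:8]=[C:4](\O)[O:3][C:9](=C)C>>C=[C:9](C)[NH:8][C:4](O)=[O:3]` holds four atoms: C9, O3, C4 and N8. In the reactant, C9 carries a methylene end and a methyl group and is tied through O3 to C4. C4 also bears a hydroxyl group and a double bond to N8, and N8 keeps its hydrogen on both sides of the arrow. Reading the two structures against each other, C9-N8 forms and C9-O3 breaks in the same step. C4-O3 rises to a double bond, and C4-N8 drops to a single bond. The unit built on C9 thus passes from O3 to N8. The saddle point and the minima on both sides were optimised at B3LYP-D3(BJ)/def2-SVP in the gas phase, and every further level below is a single point on those geometries. How high is the barrier of this shift, how much energy separates the two ends of the path, and how far do these numbers differ from one level to another? What follows is electronic energy at B3LYP-D3(BJ)/def2-SVP in the gas phase wherever nothing else is named, with each barrier counted from the minimum at the reactant end of the path. The starting point is a barrier in electronic energy above the minimum at the reactant end of the path at B3LYP-D3(BJ)/def2-SVP in the gas phase that comes to 47.1 kcal/mol. For the whole step, the calculation gives a reaction energy of -22.7 kcal/mol in electronic energy between the minima at the two ends of the path at B3LYP-D3(BJ)/def2-SVP in the gas phase. The same basis set with the dispersion term left out comes next, and it yields a barrier in electronic energy above the minimum at the reactant end of the path at B3LYP/def2-SVP//B3LYP-D3(BJ)/def2-SVP in the gas phase that comes to 47.5 kcal/mol. Its value for the whole step is a reaction energy of -22.4 kcal/mol in electronic energy between the minima at the two ends of the path at B3LYP/def2-SVP//B3LYP-D3(BJ)/def2-SVP in the gas phase. At B3LYP-D3(BJ)/def2-SVP, in electronic energy, the D3(BJ) dispersion term moves the barrier, counted from the minimum at the reactant end of the path, by 0.4 kcal/mol, which counts as about the same. The remaining level replaces both the functional and the basis set. Its result for the saddle point is a barrier in electronic energy above the minimum at the reactant end of the path at ωB97M-V/def2-TZVP//B3LYP-D3(BJ)/def2-SVP in the gas phase that comes to 47.5 kcal/mol. For the whole step, this single point yields a reaction energy of -20.0 kcal/mol in electronic energy between the minima at the two ends of the path at ωB97M-V/def2-TZVP//B3LYP-D3(BJ)/def2-SVP in the gas phase. Going from B3LYP-D3(BJ)/def2-SVP to ωB97M-V/def2-TZVP//B3LYP-D3(BJ)/def2-SVP, in electronic energy in the gas phase, moves the barrier, counted from the minimum at the reactant end of the path, by 0.4 kcal/mol, which counts as about the same.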